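Look at the groups on the reacting atoms as drawn: `[CH:2]#[N+:1][NH-:3].CC(=O)[C:4](C)=[CH2:7]>>CC(=O)[C@@:4]1(C)[CH:2]=[N:1][NH:3][CH2:7]1`. As drawn, from left to right, this step is a 1,3-dipolar cycloaddition of a nitrile imine to an alkene. What do you see on the nitrile imine? C2 carries one hydrogen and is joined to N1, which bears the positive charge; N3, the next atom along, carries one hydrogen and the negative charge. And on the alkene? C7 is a bare methylene end, while C4 carries a methyl group and an acetyl group. Which bonds are new? C2-C4 forms and N3-C7 forms, and C2, N1, N3, C7 and C4 close a five-membered ring. C4-C7 drops to a single bond, and C2-N1, a triple bond in the reactant, is a double bond in the product. The product carries no formal charges, and C4 is drawn as a stereocentre. Every structure stays as optimised in the gas phase; a solvent model changes the energy alone; every barrier is taken from the separated molecules; every barrier here is an electronic energy at B3LYP-D3(BJ)/def2-SVP. From the gas phase to a conductor-like polarizable continuum model of acetonitrile this step's barrier goes from 2.7 kcal/mol to 4.3 kcal/mol: a change of +1.6 kcal/mol. Among the steps counted for the class, 217 in all, eight of ten shifts lie from +1.4 kcal/mol to +3.0 kcal/mol, around a median of +2.2 kcal/mol; this step belongs to those counted and lies within that span. If a further step of this class is in question, the barrier in the gas phase plus 2.2 kcal/mol serves as the estimate of the one in the conductor-like model of acetonitrile, in most cases within 0.8 kcal/mol, the span's greatest distance from the median; no error of a continuum model is in that margin, only the spread of the shift. For the step at hand, 2.7 kcal/mol plus 2.2 kcal/mol gives 4.9 kcal/mol, while the conductor-like model of acetonitrile gives 4.3 kcal/mol, and that leaves 0.6 kcal/mol, inside the margin; with nothing added the gap would be 1.6 kcal/mol.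

How often such an estimate holds was counted on some computed cases of the class; for further cases it may hold less often.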